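The reactant `[H]/N=[C:4](\[C:7](=[CH2:2])C)[C:1](C)(C)[NH2:3]` is built around the imine carbon C4. On one side C4 carries C7, which bears a methyl group and is doubly bonded to the terminal methylene carbon C2. On the other side C4 carries the quaternary carbon C1, which holds two methyl groups and the amino nitrogen N3; H3 is one of the hydrogens on N3. The labelled form is `[H]/N=[C:4](\[C:7](C)=[CH2:2])[C:1](C)(C)[NH2:3]`. The products are `C[C:7]([CH3:2])=[C:4]=N`, in which C7 and C4 belong to a cumulated system ending in nitrogen, and `C[C:1](C)=[NH:3]`, in which C1 and N3 are doubly bonded. Reading one side against the other, C2-H3 forms, while N3-H3 breaks and C1-C4 breaks. C1-N3 rises to a double bond, C7-C4 rises to a double bond, and C2-C7 drops to a single bond. The reacting atoms H3, N3, C1, C4, C7 and C2 make up a ring of six atoms at the transition state.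

From the structures the forecaster reasoned that the electrons could reorganise around this cycle with no charged intermediate, so it expected a single transition state. The forecaster thought that the methyl groups on C1 would support the developing double bond to N3, and that the nitrogen lone pair would push the fragmentation along. Against this the forecaster judged that the cumulated product would be costly to make, so it expected a barrier in the middle of the range for unimolecular fragmentations of this kind. For the sequence, the forecaster argued that in a hydrogen transfer the donor bond should lengthen while the acceptor bond is still unformed, so that N3-H3 would change before C2-H3. The forecaster pictured the hydrogen migration as the opening phase and the scission of C1-C4 as a second phase, so it expected a path in two stages. The forecaster also expected the transition state to be roughly midway in overall progress.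

Two conventions are needed to follow the path. On the energies: energies are given in electronic energy at B3LYP-D3(BJ)/def2-SVP in the gas phase, unless something else is named, and a barrier is counted from the minimum at the reactant end of the path. On the bonds: by bond order is meant the Wiberg bond order in the IAO basis, by charge the IAO charge.

The place to look in the middle of the bond-changing stretch is the position of H3 between N3 and C2, set beside the separation of C1 from C4: 50% into the stretch of the path in which the bonds change, the electronic energy at B3LYP-D3(BJ)/def2-SVP in the gas phase stands at 46.3 kcal/mol above the minimum at the reactant end of the path; C2-H3 is 1.76 Å long (bond order 0.13), N3-H3 is 1.06 Å long (0.77), C1-C4 is 2.31 Å long (0.39). The forecast that the hydrogen migration would come first does not hold: here the scission of C1-C4 is well advanced while H3 is still on N3. What to look at next is the top of the profile. The calculation finds a barrier in electronic energy above the minimum at the reactant end of the path at B3LYP-D3(BJ)/def2-SVP in the gas phase that comes to 50.1 kcal/mol. Single-point refinement on the same geometry gives a barrier in electronic energy above the minimum at the reactant end of the path at ωB97M-V/def2-TZVP//B3LYP-D3(BJ)/def2-SVP in the gas phase that comes to 60.4 kcal/mol. Concerning the height, the blind forecast of 35.0 kcal/mol for the barrier in electronic energy above the minimum at the reactant end of the path at B3LYP-D3(BJ)/def2-SVP in the gas phase came out 15.1 kcal/mol too low. Its location can be stated as well: the transition state lies at 62% of the stretch of the path in which the bonds change. The blind forecast that the transition state would be central holds: judged by how far the bond changes have come, the transition state is central.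

Beyond the top, the question is where H3 has settled and how distant the two fragments are at the product end: 99% into the stretch of the path in which the bonds change, the electronic energy at B3LYP-D3(BJ)/def2-SVP in the gas phase stands at 26.4 kcal/mol above the minimum at the reactant end of the path; C2-H3 is 1.10 Å long (bond order 0.87), N3-H3 is 1.87 Å long (0.07), C1-C4 is 2.73 Å long (0.02). Turning to the two bonds of H3: the blind forecast that N3-H3 would change before C2-H3 along the path stays open: the calculation does not settle it. As for the form of the path as a whole, the forecast that the path would run in two stages does not hold: along the path the bonds change in one stage.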